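`C[C:1]1=[CH:3][CH:9]=[C:5](c2c(F)c(F)c(F)c(F)c2F)[CH2:10][S:8](=O)(=O)[CH2:2]1`

The bonds C10-S8 and C2-S8 have to break in the step `C[C:1]1=[CH:3][CH:9]=[C:5](c2c(F)c(F)c(F)c(F)c2F)[CH2:10][S:8](=O)(=O)[CH2:2]1>>C[C:1](/[CH:3]=[CH:9]\[C:5](c1c(F)c(F)c(F)c(F)c1F)=[CH2:10])=[CH2:2].O=[S:8]=O`. The step drawn here, read from left to right, is a cheletropic loss of sulfur dioxide from a 2,7-dihydrothiepine 1,1-dioxide to a hexa-1,3,5-triene whose middle double bond is cis along the chain. Both of these bonds end at the same atom, S8, which is the one sulfur atom of the reactant. The reactant is a seven-membered cyclic sulfone: six carbon atoms and one sulfur atom make up the ring, and two conjugated carbon-carbon double bonds lie in it. S8 bears two oxygen atoms and stands between the methylene carbons C10 and C2. C2 is attached to C1, and C10 is attached to C5. C1 carries a methyl group, and C5 carries a pentafluorophenyl group whose ring has fluorine on all five open positions. C3 and C9, the two ring atoms between C1 and C5, carry one hydrogen each. The product side has two separate molecules. One is sulfur dioxide, made up of S8 and its two oxygen atoms. The other is an open chain of six carbon atoms, linked in the sequence C2, C1, C3, C9, C5, C10, with a methylene carbon at each end. The drawing has no new sigma bond on the product side, and C2 and C10 stand at opposite ends of the chain. C3-C1 and C5-C9 are the double bonds of the reactant, and each drops to a single bond. C1-C2, C9-C3 and C10-C5 are single bonds in the reactant, and each rises to a double bond. The two levels differ in how the energy is computed, not in the structures: the geometries are those of B3LYP-D3(BJ)/def2-SVP; each reaction energy is taken between the separate, relaxed molecules of the two sides; all energies are electronic energies in the gas phase. At B3LYP-D3(BJ)/def2-SVP this step's reaction energy is 21.5 kcal/mol; at ωB97M-V/def2-TZVP it is 27.3 kcal/mol, a shift of +5.8 kcal/mol. In this class, with 137 steps counted, shifts run from +5.3 kcal/mol to +8.6 kcal/mol in eight cases of ten, with a median of +7.2 kcal/mol; this step is among those counted and lies inside that span. With a further step of this class in hand, add 7.2 kcal/mol to its reaction energy at B3LYP-D3(BJ)/def2-SVP to estimate the one at ωB97M-V/def2-TZVP, give or take 1.9 kcal/mol (how far that span reaches from its median); the margin tells how well the one level can stand in for the other in this class, not how accurate either is. Applied to this step, the rule turns 21.5 kcal/mol into 28.7 kcal/mol (plus 7.2 kcal/mol); the calculation at ωB97M-V/def2-TZVP has 27.3 kcal/mol; the difference, 1.4 kcal/mol, is inside the margin; the rule aside, 5.8 kcal/mol separates the value at B3LYP-D3(BJ)/def2-SVP from the value at ωB97M-V/def2-TZVP.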